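`O=[C:4]=[CH:8]F.Fc1cc(F)cc([CH:2]=[O:7])c1>>O=[C:4]1[C@@H:8](F)[C@H:2](c2cc(F)cc(F)c2)[O:7]1`

`O=[C:4]=[CH:8]Br.Fc1cc(F)cc([CH:2]=[O:7])c1>>O=[C:4]1[C@@H:8](Br)[C@H:2](c2cc(F)cc(F)c2)[O:7]1`

Each of the two reactions drawn here, read from left to right, is a [2+2] cycloaddition of a ketene with a carbonyl compound to a beta-lactone.

What stays the same in the fluoro member and the bromo member is the aldehyde partner and the way the atoms join. The aldehyde is a benzaldehyde with two ring fluorines, each meta to the ring carbon that carries the aldehyde group. Its reacting atoms are the carbonyl carbon C2 and the carbonyl oxygen O7. The other partner is a ketene: C4 is double-bonded to its oxygen and to C8, and C8 carries one hydrogen and one halogen. Two bonds form, C8-C2 and C4-O7. C8-C4 drops to a single bond, and C2-O7 drops to a single bond. No atom leaves either molecule. The one group changed is the halogen on C8: fluorine in the fluoro member, bromine in the bromo member. It sits directly on a reacting atom, one that gains a bond. The product of each reaction is a beta-lactone, a four-membered ring of three carbons and one oxygen. In it, C4 keeps its outer oxygen as a carbonyl group, C8 holds hydrogen and the halogen, and C2 holds hydrogen and the difluorophenyl ring.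

Either member's barrier starts from the separated molecules; which barrier is the lower is said only for gaps over 1.0 kcal/mol; the numbers compared are barriers at B3LYP-D3(BJ)/def2-SVP in the gas phase; both kinds of energy rest on the geometries computed at B3LYP-D3(BJ)/def2-SVP, and the harmonic frequencies are computed there too; zero-point-corrected means that the zero-point energy of the harmonic vibrations is added to the electronic energy. In electronic energy the calculation gives 5.9 kcal/mol for the fluoro member and 11.6 kcal/mol for the bromo member: the fluoro member has the lower one, by 5.7 kcal/mol. For the fluoro member the barrier in the zero-point-corrected energy is 7.4 kcal/mol, for the bromo member it is 13.0 kcal/mol; the fluoro member's is the lower by 5.6 kcal/mol. With the change of the kind of energy the fluoro member's barrier moves by +1.5 kcal/mol and the bromo member's by +1.4 kcal/mol; with its sign, as the bromo member's barrier less the fluoro member's, the gap reads +5.7 kcal/mol and then +5.6 kcal/mol: a move of 0.1 kcal/mol. For the 461 pairs counted in this class, which 357 reactions make up, by size, the median move is 1.6 kcal/mol for a barrier and 0.1 kcal/mol for a gap, and eight gaps of ten move by 0.3 kcal/mol or less; among the 338 pairs with a called gap in electronic energy the order is the same in the zero-point-corrected energy for 333, the other way round for none and too close to call for 5; this pair is one of those counted. For a further pair of this class, carry the gap over from electronic energy to the zero-point-corrected energy unchanged and allow 0.3 kcal/mol, which covers eight cases of ten; against a gap's 0.1 kcal/mol, a barrier's own median move is 1.6 kcal/mol: twice as much or more; what is counted is how the change of the kind of energy carries through a pair, not the error of the harmonic treatment. This pair's gap moves by 0.1 kcal/mol, within the 0.3 kcal/mol that eight of ten keep; and the order stands: the lower barrier is the fluoro member's in electronic energy and in the zero-point-corrected energy.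

How often such an estimate holds was counted on some computed cases of the class; for further cases it may hold less often.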